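The pentafluorophenyl member: `C[N+:1]([B-:4](F)(F)[CH2:7][C:8](c1c(F)c(F)c(F)c(F)c1F)=[CH2:3])=[CH2:6]>>C[N:1]([B:4](F)F)[CH2:6][CH2:3][C:8](c1c(F)c(F)c(F)c(F)c1F)=[CH2:7]`. The 3-cyanophenyl member: `C[N+:1]([B-:4](F)(F)[CH2:7][C:8](c1cccc(C#N)c1)=[CH2:3])=[CH2:6]>>C[N:1]([B:4](F)F)[CH2:6][CH2:3][C:8](c1cccc(C#N)c1)=[CH2:7]`. The two reactions drawn here belong to one class: read from left to right, each is a transfer of the allyl group from boron to the imine carbon within the adduct of an allylborane with an imine, over a ring of six, giving an aminoborane.

The frame of reacting atoms is common to both. In the pentafluorophenyl member and in the 3-cyanophenyl member alike, N1 of the reactant carries a methyl group, is joined to the methylene carbon C6 by a double bond, and is bonded to B4. N1 has a positive formal charge and B4 a negative one. B4 also bears two fluorine atoms and the methylene carbon C7. C7 is joined to C8, and C8 is joined to the terminal methylene carbon C3 by a double bond. In each reaction C3-C6 forms and C7-B4 breaks. As drawn, N1-C6 drops to a single bond, C3-C8 drops to a single bond, and C8-C7 rises to a double bond.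

The one change between the members is the aryl group on C8. In the pentafluorophenyl member, this is a six-membered carbon ring with fluorine on all five free positions; in the 3-cyanophenyl member, it is such a ring with one cyano group and four hydrogens. Neither the new bond nor the breaking bond ends on C8, which stands next to both C3 and C7. Each product is a neutral molecule in which N1 carries the methyl group, C6 and B4, with B4 bearing the two fluorine atoms. C6 is joined to C3 and C3 to C8, and C8 holds the aryl group and a double bond to the terminal methylene carbon C7.

Two barriers that lie 1.0 kcal/mol or less apart count as too close to call; the level B3LYP-D3(BJ)/def2-SVP and the gas phase apply to every barrier here; a barrier means, for both members, the height above the reactant at its lowest located minimum; each structure is optimised at B3LYP-D3(BJ)/def2-SVP, and the harmonic frequencies are computed on it at the same level; to get the zero-point-corrected energy, the harmonic vibrations' zero-point energy is added to the electronic energy. The members are compared by their boat transition states, and the chair ones are left out. For the pentafluorophenyl member the barrier in electronic energy is 15.4 kcal/mol, for the 3-cyanophenyl member it is 13.6 kcal/mol; between the two lies a gap of 1.8 kcal/mol, the 3-cyanophenyl member being the lower. The barriers in the zero-point-corrected energy are 15.4 kcal/mol for the pentafluorophenyl member and 13.6 kcal/mol for the 3-cyanophenyl member; between the two lies a gap of 1.8 kcal/mol, the 3-cyanophenyl member being the lower. The change from electronic energy to the zero-point-corrected energy moves the pentafluorophenyl member's barrier by 0.0 kcal/mol and the 3-cyanophenyl member's by 0.0 kcal/mol: taken as the 3-cyanophenyl member's barrier less the pentafluorophenyl member's, the gap is -1.8 kcal/mol before the change and after, the same to the tenth. Over 101 counted pairs, made of 97 reactions of this class, the median size of a barrier's move is 0.3 kcal/mol, that of a gap's move 0.1 kcal/mol; 0.2 kcal/mol or less is the move of eight gaps in ten; counted over the 71 pairs whose gap is called in electronic energy: the same order in the zero-point-corrected energy in 69, the other order in none, too close to call in 2; the count takes in this pair too. Turning to a further pair of the class, what the gap is in electronic energy serves as the estimate in the zero-point-corrected energy, and eight of ten stay within 0.2 kcal/mol of that; a barrier by itself moves by 0.3 kcal/mol in the median, at least twice as far as a gap (0.1 kcal/mol); none of these numbers says how accurate the harmonic treatment is. Worked on this pair: a move of 0.0 kcal/mol, within the allowance of 0.2 kcal/mol; the order of the two holds, with the 3-cyanophenyl member the lower in electronic energy as in the zero-point-corrected energy.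

How often such an estimate holds was counted on some computed cases of the class; for further cases it may hold less often.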